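As drawn in `C=[C:5](C)[C:4](=[O:2])[CH:8]=[C:9](N)N>>C=[C:5](C)[C:9](N)(N)[CH:8]=[C:4]=[O:2]`, C4 is a carbonyl carbon, double-bonded to O2, and it carries an isopropenyl group through C5 on one side and the vinyl carbon C8 on the other. C5 bears a methyl group and a methylene end, and it is joined to that end by a double bond. C8 bears one hydrogen and stands in a double bond to C9, and C9 bears two amino groups. The reactant is a neutral open-chain ketone with a diaminovinyl group on its carbonyl carbon, and the step turns it into an isomer. What is called its class here: steps of two public data sets, computed anew, whose bonds form, break and change in order between the same elements and in the same pattern as this one's.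

In this step the isopropenyl group changes its point of attachment from C4 to C9, two bonds along the chain. The new bond is C9-C5, and C4-C5 breaks. C4-C8, a single bond in the reactant as drawn, rises to a double bond, and C9-C8 drops to a single bond. C4-O2 is drawn double on both sides. The methyl group and the methylene end stay on C5, and the two amino groups stay on C9. The product is a ketene: C4 now bears C8 and O2 alone, through two double bonds in a row, and C9 is a saturated carbon bearing two amino groups, the isopropenyl group and C8. At the saddle point C4, C5, C8 and C9 form a ring of four atoms, and the bond C4-O2 lies outside it.

Both barriers are electronic energies in the gas phase, counted from the minimum at the reactant end of the path, on geometries from B3LYP-D3(BJ)/def2-SVP. From M06-2X/def2-TZVP to ωB97M-V/def2-TZVP this step's barrier goes from 66.0 kcal/mol to 65.3 kcal/mol: by -0.7 kcal/mol. The class's own record, 808 steps computed alike: a median move of +0.4 kcal/mol, eight of ten from -1.1 kcal/mol to +2.2 kcal/mol: this step lies inside that span. Between M06-2X/def2-TZVP and ωB97M-V/def2-TZVP the class's median move is small, +0.4 kcal/mol: on a next step of this class computed alike it is the allowance that counts: 1.8 kcal/mol around the barrier at M06-2X/def2-TZVP with the median added, as in eight of ten or more of these steps. For this step too the sum came within the allowance: 66.4 kcal/mol, 1.1 kcal/mol from its barrier at ωB97M-V/def2-TZVP; without the median added the miss is 0.7 kcal/mol; this step is itself among the 808 steps counted.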